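In `O[C:2](O[N:3]=[CH2:1])=[O:4]>>O[C:2]12O[N:3]1[CH2:1][O:4]2` the new bonds to make are C2-N3 and C1-O4, and the two double bonds to spend on them are C2-O4 and C1-N3. The class of this step gathers steps that start from one molecule, drawn from two public data sets and recomputed alike, in each of which, as here, a carbon-nitrogen bond forms, a carbon-oxygen bond forms, a carbon-nitrogen double bond becomes a single bond and a carbon-oxygen double bond becomes a single bond. For the class it counts which bonds change and which of them share an atom, nothing else in the molecule; no member has more than 8 non-hydrogen atoms.

The starting molecule is formaldehyde oxime with a carboxylic acid group on its oxygen, an open chain with no ring. C1 is the methylene end of the chain and bears two hydrogens. N3 carries the oxime oxygen, which links it to C2. C2 also bears a hydroxyl group and the carbonyl oxygen O4, and O4 has no other neighbour. N3 and C2 stand one atom apart, and C1 and O4 are the two outer atoms of the chain. At the saddle point the reacting atoms C1, N3, C2 and O4 form a ring of four atoms.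

The product is a bicycle with two new rings sharing the C2-N3 bond: a three-membered ring of C2, N3 and the oxime oxygen, and a four-membered ring of C2, N3, C1 and O4. C2 now carries four single bonds, to N3, O4, the oxime oxygen and the hydroxyl group, and N3 carries three, to C1, C2 and the oxime oxygen.

On geometries from B3LYP-D3(BJ)/def2-SVP throughout: electronic energies in the gas phase, with barriers from the minimum at the reactant end of the path. Between M06-2X/def2-TZVP and ωB97M-V/def2-TZVP this step's barrier moves by -2.3 kcal/mol: from 62.9 kcal/mol to 60.6 kcal/mol. The class's own record, 36 steps computed alike: a median move of -1.5 kcal/mol, eight of ten from -2.5 kcal/mol to -0.4 kcal/mol: this step lies inside that span. For a next step computed alike expect the barrier at ωB97M-V/def2-TZVP within 1.1 kcal/mol of its barrier at M06-2X/def2-TZVP plus the class's median: in the class itself that held for eight of ten or more of the steps. This step's own barriers, 62.9 kcal/mol at M06-2X/def2-TZVP and 60.6 kcal/mol at ωB97M-V/def2-TZVP, differ by 2.3 kcal/mol; adding the median gives 61.4 kcal/mol and leaves 0.8 kcal/mol: within the allowance. This step belongs to the 36 steps counted.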